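What can be read off the drawing before any energy is asked for? The reactant `CCC[C:3]1=[CH:6][CH2:8][O:5][C:4](=O)[CH2:7]1` is a six-membered ring. A propyl group sits on C3. C7 is a methylene between C3 and the carbonyl carbon C4, and C8 is a methylene between C6 and the ring oxygen O5. The products are `[CH2:8]=[CH:6][C:3](=[CH2:7])CCC` and `O=[C:4]=[O:5]`. So C7-C4 breaks and C8-O5 breaks. C7-C3 rises to a double bond, C6-C8 rises to a double bond, O5-C4 rises to a double bond, and C3-C6 drops to a single bond.

How high should the climb be? The forecaster reasoned that stretching both breaking bonds ahead of the new double bonds would be costly. It reasoned that the leaving fragment would ease this, because its carbonyl is already there and the lone pairs on the ring oxygen should loosen the link to C8. The propyl group was expected to matter only marginally, since the forecaster judged it remote from the breaking bonds. For the reaction energy, the forecaster thought that the new double bonds and the stable small molecule would roughly offset the bonds given up, and it expected a mildly downhill step.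

What must be fixed before a number means anything? The convention: what follows is electronic energy at ωB97M-V/def2-TZVP on geometries from B3LYP-D3(BJ)/def2-SVP in the gas phase wherever nothing else is named, with each barrier counted from the reactant at its lowest located minimum. On those terms the saddle point stands as a 42.5 kcal/mol barrier in electronic energy above the reactant at its lowest located minimum at ωB97M-V/def2-TZVP//B3LYP-D3(BJ)/def2-SVP in the gas phase. On the height, the blind forecast of 41.0 kcal/mol for the barrier in electronic energy above the reactant at its lowest located minimum at ωB97M-V/def2-TZVP//B3LYP-D3(BJ)/def2-SVP in the gas phase came out 1.5 kcal/mol too low, which counts as a hit. The blind forecast of -8.0 kcal/mol for the reaction energy in electronic energy between the separate, relaxed molecules of the two sides at ωB97M-V/def2-TZVP//B3LYP-D3(BJ)/def2-SVP in the gas phase came out 10.8 kcal/mol too low.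

Which kind of energy is meant? With the vibrational ground level counted in, the calculation has a 40.3 kcal/mol barrier in electronic energy with zero-point energy above the reactant at its lowest located minimum at ωB97M-V/def2-TZVP//B3LYP-D3(BJ)/def2-SVP in the gas phase. The thermal step gives a 40.3 kcal/mol barrier in enthalpy above the reactant at its lowest located minimum at ωB97M-V/def2-TZVP//B3LYP-D3(BJ)/def2-SVP in the gas phase. Next comes a 40.7 kcal/mol barrier in free energy (harmonic, 1 atm) above the reactant at its lowest located minimum at ωB97M-V/def2-TZVP//B3LYP-D3(BJ)/def2-SVP in the gas phase. As for the soft vibrations, going from electronic energy to free energy (low modes after Grimme, 1 atm) at B3LYP-D3(BJ)/def2-SVP in the gas phase lowers the barrier, counted from the reactant at its lowest located minimum, by 2.1 kcal/mol. The standard state of a free energy for dissolved species refers each of them to a concentration of one mole per litre and not to the pressure of an ideal gas. In that state the same saddle point has a 40.4 kcal/mol barrier in free energy (low modes after Grimme, 1 M) above the reactant at its lowest located minimum at ωB97M-V/def2-TZVP//B3LYP-D3(BJ)/def2-SVP in the gas phase.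

What does the choice of level do on frozen geometries? Side by side, keeping the structures of the saddle point and of the minima on both sides as B3LYP-D3(BJ)/def2-SVP gave them, the barrier in electronic energy above the reactant at its lowest located minimum in the gas phase is 37.2 kcal/mol at B3LYP-D3(BJ)/def2-SVP, 37.6 kcal/mol at B3LYP/6-31G(d), 43.0 kcal/mol at M06-2X/6-311+G(d,p), 42.7 kcal/mol at PBE0-D3(BJ)/def2-SVP and 42.5 kcal/mol at ωB97M-V/def2-TZVP. Against the geometry's own level, set against B3LYP-D3(BJ)/def2-SVP, M06-2X/6-311+G(d,p)//B3LYP-D3(BJ)/def2-SVP raises the barrier, counted from the reactant at its lowest located minimum, by 5.7 kcal/mol, both in electronic energy in the gas phase. Likewise, set against B3LYP-D3(BJ)/def2-SVP, PBE0-D3(BJ)/def2-SVP//B3LYP-D3(BJ)/def2-SVP raises the barrier, counted from the reactant at its lowest located minimum, by 5.5 kcal/mol, both in electronic energy in the gas phase.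

And a surrounding medium? For the polar one, going from the gas phase to the SMD (solvation model based on density) continuum model of acetonitrile at B3LYP-D3(BJ)/def2-SVP, in electronic energy, lowers the barrier, counted from the reactant at its lowest located minimum, by 2.2 kcal/mol. For the other, going from the gas phase to the SMD (solvation model based on density) continuum model of toluene at B3LYP-D3(BJ)/def2-SVP, in electronic energy, moves the barrier, counted from the reactant at its lowest located minimum, by 0.7 kcal/mol, which counts as about the same.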